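This discussion opens at the reactant end of the path, where every bond stands as drawn on the left of the reaction: `COc1ccc([C-:4]([CH:9]=[CH2:6])[N+:8](C)=[CH2:2])cc1>>COc1ccc([C:4]2=[CH:9][CH2:6][CH2:2][N:8]2C)cc1`. On the left, C4 carries the formal negative charge. It is bonded to N8, to the vinyl carbon C9 and to a para-methoxyphenyl ring. N8 carries the formal positive charge, a methyl group and a double bond to the methylene carbon C2. C9 is doubly bonded to the terminal methylene carbon C6. The five atoms C2, N8, C4, C9 and C6 make up an open chain, and its two ends, C2 and C6, share no bond.

The molecule on the right is neutral and contains a five-membered ring with one nitrogen atom. C4 keeps its bonds to N8 and to the para-methoxyphenyl ring, and N8 keeps its methyl group. C2-C6 forms. N8-C2 drops to a single bond, C9-C6 drops to a single bond, and C4-C9 rises to a double bond. The step drawn here, read from left to right, is a 1,5-electrocyclisation of a C-vinyl azomethine ylide.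

The drawn structures give neither heights nor positions along the path; for these the calculation is needed. The level is B3LYP-D3(BJ)/def2-SVP in the gas phase and the energies are given in electronic energy, unless something else is named; a barrier is counted from the minimum at the reactant end of the path. Bond orders are Wiberg bond orders in the IAO basis. Along the path the bonds change in one stage. The bond to watch is C2-C6.

Where does the transition state lie? The transition state lies at 31% of the stretch of the path in which the bonds change. What separates C2 from C6 at that point, and what is the energy there? At 31% of the stretch of the path in which the bonds change the electronic energy at B3LYP-D3(BJ)/def2-SVP in the gas phase is 7.9 kcal/mol above the minimum at the reactant end of the path, with C2-C6 at 2.45 Å (bond order 0.42). How far has the bond change come at the transition state? Judged by how far the bond change has come at the transition state, 31% (under 40% early, over 60% late), the transition state is early; the per cent of the stretch says where it lies on the way, which is another measure.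

How high is the barrier of the step? The calculation finds a barrier in electronic energy above the minimum at the reactant end of the path at B3LYP-D3(BJ)/def2-SVP in the gas phase that comes to 7.9 kcal/mol. Right beside it stands a barrier in electronic energy above the minimum at the reactant end of the path at ωB97M-V/def2-TZVP//B3LYP-D3(BJ)/def2-SVP in the gas phase that comes to 6.8 kcal/mol.

Where along the stretch does C2-C6 pass the midpoint of its change? C2-C6 reaches half of its change at 46% of the stretch of the path in which the bonds change. At a subsequent point the bond to look at is again C2-C6, and at 77% of the stretch of the path in which the bonds change the electronic energy at B3LYP-D3(BJ)/def2-SVP in the gas phase is 12.2 kcal/mol below the minimum at the reactant end of the path, with C2-C6 at 1.96 Å (bond order 0.87). The point at 77% of that stretch is not the path's end: its energy stands 29.3 kcal/mol above the minimum at the product end of the path. The step comes with a reaction energy of -41.5 kcal/mol in electronic energy between the minima at the two ends of the path at B3LYP-D3(BJ)/def2-SVP in the gas phase.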